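At the reactant end of the path, before any bond has started to change, the six-membered ring of the cyclic ester is intact, and the step as drawn runs `C[Si](C)(C)C[C@H:8]1[CH:2]=[CH:7][CH2:5][O:3][C:9]1=O>>C[Si](C)(C)C/[CH:8]=[CH:2]/[CH:7]=[CH2:5].O=[C:9]=[O:3]`. As drawn, from left to right, this step is a retro-hetero-Diels-Alder loss of carbon dioxide from a 3,6-dihydro-2-pyranone to a diene. The labelled reactant is `C[Si](C)(C)C[C@H:8]1[CH:2]=[CH:7][CH2:5][O:3][C:9]1=O`, and its ring holds five carbons and one oxygen. The ring oxygen O3 is bonded to the carbonyl carbon C9 on one side and to the methylene carbon C5 on the other. C9 carries the carbonyl oxygen outside the ring and is bonded to C8. C8 is the stereocentre of the molecule: it bears one hydrogen and a trimethylsilylmethyl group, whose methylene carbon joins it to the silicon. C8 is also bonded to C2, and C2 is joined to C7 by the carbon-carbon double bond of the ring. C2 and C7 each bear one hydrogen, and C7 is bonded to C5, which bears two hydrogens. Of the ring carbons, C8 alone carries a carbon substituent, and it stands directly next to the carbonyl carbon C9 and the alkene carbon C2.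

Two bonds of the ring break in this step: C8-C9 and C5-O3. The remaining four bonds that change lie along the same ring. C8-C2 rises to a double bond, and C7-C5 rises to a double bond. C2-C7 drops to a single bond. O3-C9 rises to a double bond, so C9 departs with both of its oxygens as carbon dioxide, `O=[C:9]=[O:3]`. The four carbons C8, C2, C7 and C5 stay connected as an open chain, the diene `[CH2:5]=[CH:7]/[CH:2]=[CH:8]/C[Si](C)(C)C`. In that diene, C8 carries its hydrogen and the trimethylsilylmethyl group, and the double bond between C8 and C2 is drawn trans, with the trimethylsilylmethyl group and C7 on opposite sides. C5 ends the chain as a terminal methylene group. Energies are electronic, at B3LYP-D3(BJ)/def2-SVP in the gas phase, counted from the minimum at the reactant end of the path; how far a bond has come means the share made of its change in Wiberg bond order between the path's two ends. The barrier comes to 36.6 kcal/mol, the reaction energy to -4.2 kcal/mol. At the saddle point C8-C9 measures 1.83 Å (bond order 0.55) and C5-O3 measures 2.10 Å (bond order 0.32). At the saddle point the two breaking bonds have come 53% of their way on the mean; its class, 409 steps computed alike, has a median of 53%, with eight of ten from 50% to 56%: this step lies inside that span. These steps split at their median reaction energy, -0.4 kcal/mol: the half with the lower reaction energies has its saddle points at a median of 53%, the other half at 54%: within a point of each other: in this class the two halves do not part; this step is of the half with the lower reaction energies. Three classes computed alike, in the order of their median reaction energies, each with that median and with the median of how far the bonds have come at its saddle points: 67 steps of the kind an allylboration of an aldehyde: -36.4 kcal/mol, 38%; 342 steps of the kind a [2+2] cycloaddition of a ketene with a carbonyl compound to a beta-lactone: -30.7 kcal/mol, 34%; this step's own class, 409 steps: -0.4 kcal/mol, 53%. Of every 100 steps of this step's class 0 have the bond in C8-C9's place further along at the saddle point, 100 the one in C5-O3's place, and in 0 the two are level or no call can be made; in this step C5-O3 is the further along. Within 3 points of the median of this step's class: there lie eight of ten or more of its steps, and so much a next step of the class has to allow for.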